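Two bonds have to form in `CC(=O)[N-:4]/[N+:1](C)=[N:3]/C(F)(F)F.CS[C:7]#[CH:5]>>CS[C:7]1=[CH:5][N:4](C(C)=O)[N:1](C)[N:3]1C(F)(F)F`: N3-C7 and N4-C5. I look for a bond that breaks outright and find none in the drawing. N3-N1 drops to a single bond. C7-C5 drops to a double bond. Now I check the atoms at each end. N4 carries the acetyl group and a formal negative charge. N1 stands in the middle of the nitrogen chain and carries a methyl group and a formal positive charge. N3 carries the trifluoromethyl group. In the alkyne, C7 carries the methylthio group and C5 carries a hydrogen. The product has a new ring of five members: C7, C5, N4, N1 and N3. The step drawn here, read from left to right, is a 1,3-dipolar cycloaddition of an azimine to an alkyne.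

At the saddle point the reacting atoms form a ring of five atoms. The saddle point and the minima on both sides were optimised at B3LYP-D3(BJ)/def2-SVP. Every other level I use is a single point on those geometries. Three questions are open. How high is the saddle point? What does each of the other levels give for it? What does each level give for the whole step?

I fix the convention now: unless something else is named, an energy here is an electronic energy at B3LYP-D3(BJ)/def2-SVP in the gas phase, and a barrier is counted from the separated molecules. I start with the geometry's own level. The calculation gives a barrier of 6.4 kcal/mol in electronic energy above the separated molecules at B3LYP-D3(BJ)/def2-SVP in the gas phase. Next I change the basis set alone, and that brings a barrier of 5.0 kcal/mol in electronic energy above the separated molecules at B3LYP-D3(BJ)/6-31G(d)//B3LYP-D3(BJ)/def2-SVP in the gas phase. Two further levels remain. The step then carries a barrier of 14.9 kcal/mol in electronic energy above the separated molecules at M06-2X/def2-TZVP//B3LYP-D3(BJ)/def2-SVP in the gas phase. The last level assigns it a barrier of 16.6 kcal/mol in electronic energy above the separated molecules at ωB97X-D/def2-TZVP//B3LYP-D3(BJ)/def2-SVP in the gas phase.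

The product end is my next question. I take the levels in the same order. For the geometry's own level I write down a reaction energy of -67.6 kcal/mol in electronic energy between the separate, relaxed molecules of the two sides at B3LYP-D3(BJ)/def2-SVP in the gas phase. Next comes a reaction energy of -67.4 kcal/mol in electronic energy between the separate, relaxed molecules of the two sides at B3LYP-D3(BJ)/6-31G(d)//B3LYP-D3(BJ)/def2-SVP in the gas phase. Then I have a reaction energy of -64.0 kcal/mol in electronic energy between the separate, relaxed molecules of the two sides at M06-2X/def2-TZVP//B3LYP-D3(BJ)/def2-SVP in the gas phase. The last entry is a reaction energy of -64.0 kcal/mol in electronic energy between the separate, relaxed molecules of the two sides at ωB97X-D/def2-TZVP//B3LYP-D3(BJ)/def2-SVP in the gas phase.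

Back to the barrier. How large is each shift from the geometry's own level? I take the basis-set change again: set against B3LYP-D3(BJ)/def2-SVP, B3LYP-D3(BJ)/6-31G(d)//B3LYP-D3(BJ)/def2-SVP lowers the barrier, counted from the separated molecules, by 1.4 kcal/mol, both in electronic energy in the gas phase. Now the next level: set against B3LYP-D3(BJ)/def2-SVP, M06-2X/def2-TZVP//B3LYP-D3(BJ)/def2-SVP raises the barrier, counted from the separated molecules, by 8.5 kcal/mol, both in electronic energy in the gas phase. And the last one: set against B3LYP-D3(BJ)/def2-SVP, ωB97X-D/def2-TZVP//B3LYP-D3(BJ)/def2-SVP raises the barrier, counted from the separated molecules, by 10.2 kcal/mol, both in electronic energy in the gas phase.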